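`Br[C:2]#[N+:3][O-:6].C[C:8](C(F)(F)F)=[CH2:5]`

Bromine sits directly on C2, and C2 is triply bonded to N3, which carries O6, the atom with the formal negative charge. On the other partner, C5 is a bare methylene end, while its neighbour C8 carries a methyl group and a trifluoromethyl group. The reaction as drawn is `Br[C:2]#[N+:3][O-:6].C[C:8](C(F)(F)F)=[CH2:5]>>C[C@@:8]1(C(F)(F)F)[C:2](Br)=[N:3][O:6][CH2:5]1`. As drawn, from left to right, this step is a 1,3-dipolar cycloaddition of a nitrile oxide to an alkene. Reading the two sides, C2-C8 and O6-C5 are the two new bonds, C8-C5 drops to a single bond, C2-N3 drops to a double bond, and a ring of five atoms closes, with bromine still on C2 and both substituents still on C8. This step passes over one saddle point, yet several numbers can be called its barrier. How high is that barrier? How far does the number move when the kind of energy is exchanged, when the level of theory is exchanged, and when the medium is exchanged?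

Unless something else is named, an energy here is an electronic energy at ωB97M-V/def2-TZVP on geometries from B3LYP-D3(BJ)/def2-SVP in the gas phase and a barrier is counted from the separated molecules. On this footing the calculation finds a barrier of 12.1 kcal/mol at ωB97M-V/def2-TZVP//B3LYP-D3(BJ)/def2-SVP in the gas phase, in electronic energy, above the separated molecules. Counting zero-point energy, the step shows a barrier of 12.7 kcal/mol at ωB97M-V/def2-TZVP//B3LYP-D3(BJ)/def2-SVP in the gas phase, in electronic energy with zero-point energy, above the separated molecules. The barrier, counted from the separated molecules, moves by 0.6 kcal/mol when electronic energy with zero-point energy takes the place of electronic energy at B3LYP-D3(BJ)/def2-SVP in the gas phase: the two values count as about the same. Enthalpy comes next, with a barrier of 11.8 kcal/mol at ωB97M-V/def2-TZVP//B3LYP-D3(BJ)/def2-SVP in the gas phase, in enthalpy, above the separated molecules. The barrier, counted from the separated molecules, moves by 0.3 kcal/mol when enthalpy takes the place of electronic energy at B3LYP-D3(BJ)/def2-SVP in the gas phase: the two values count as about the same. Free energy is the next kind, and the computed step has a barrier of 25.2 kcal/mol at ωB97M-V/def2-TZVP//B3LYP-D3(BJ)/def2-SVP in the gas phase, in free energy (harmonic, 1 atm), above the separated molecules. The barrier, counted from the separated molecules, rises by 13.1 kcal/mol when free energy (harmonic, 1 atm) takes the place of electronic energy at B3LYP-D3(BJ)/def2-SVP in the gas phase. The treatment of low modes after Grimme places the entropy of each vibration between that of a harmonic oscillator and that of a free rotor, closer to the rotor the softer the vibration, and leaves zero-point energy and enthalpy harmonic. With this treatment the figure is a barrier of 25.1 kcal/mol at ωB97M-V/def2-TZVP//B3LYP-D3(BJ)/def2-SVP in the gas phase, in free energy (low modes after Grimme, 1 atm), above the separated molecules. The standard state is the remaining choice, and its exchange brings a barrier of 23.3 kcal/mol at ωB97M-V/def2-TZVP//B3LYP-D3(BJ)/def2-SVP in the gas phase, in free energy (harmonic, 1 M), above the separated molecules. The barrier, counted from the separated molecules, rises by 11.2 kcal/mol when free energy (harmonic, 1 M) takes the place of electronic energy at B3LYP-D3(BJ)/def2-SVP in the gas phase. Both choices applied at once give a barrier of 23.2 kcal/mol at ωB97M-V/def2-TZVP//B3LYP-D3(BJ)/def2-SVP in the gas phase, in free energy (low modes after Grimme, 1 M), above the separated molecules.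

The next comparison keeps the geometries and exchanges only the method that evaluates their energies. Side by side, the barrier in electronic energy above the separated molecules in the gas phase, always with the saddle point and the minima on both sides as optimised at B3LYP-D3(BJ)/def2-SVP, comes to 7.0 kcal/mol at B3LYP-D3(BJ)/def2-SVP, 10.0 kcal/mol at B3LYP-D3(BJ)/def2-TZVP, 15.3 kcal/mol at M06-2X/def2-TZVP, 11.7 kcal/mol at ωB97X-D/def2-SVP and 12.1 kcal/mol at ωB97M-V/def2-TZVP. Each of these stands at its own distance from the level of the geometries. For the basis set alone, going from B3LYP-D3(BJ)/def2-SVP to B3LYP-D3(BJ)/def2-TZVP//B3LYP-D3(BJ)/def2-SVP, in electronic energy in the gas phase, raises the barrier, counted from the separated molecules, by 3.0 kcal/mol. For the other two methods, going from B3LYP-D3(BJ)/def2-SVP to M06-2X/def2-TZVP//B3LYP-D3(BJ)/def2-SVP, in electronic energy in the gas phase, raises the barrier, counted from the separated molecules, by 8.3 kcal/mol, and going from B3LYP-D3(BJ)/def2-SVP to ωB97X-D/def2-SVP//B3LYP-D3(BJ)/def2-SVP, in electronic energy in the gas phase, raises the barrier, counted from the separated molecules, by 4.7 kcal/mol.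

The surrounding medium comes last, through two continuum models for each of two solvents. Going from the gas phase to a conductor-like polarizable continuum model of acetonitrile at B3LYP-D3(BJ)/def2-SVP, in electronic energy, raises the barrier, counted from the separated molecules, by 1.9 kcal/mol, while going from the gas phase to the SMD (solvation model based on density) continuum model of acetonitrile at B3LYP-D3(BJ)/def2-SVP, in electronic energy, moves the barrier, counted from the separated molecules, by 0.7 kcal/mol: the two values count as about the same. The second solvent enters in the same way. Going from the gas phase to a conductor-like polarizable continuum model of toluene at B3LYP-D3(BJ)/def2-SVP, in electronic energy, moves the barrier, counted from the separated molecules, by 1.0 kcal/mol: the two values count as about the same. Going from the gas phase to the SMD (solvation model based on density) continuum model of toluene at B3LYP-D3(BJ)/def2-SVP, in electronic energy, moves the barrier, counted from the separated molecules, by 0.8 kcal/mol: the two values count as about the same.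

The path ends at the closed ring. The step has a reaction energy of -42.7 kcal/mol at B3LYP-D3(BJ)/def2-SVP in the gas phase, in electronic energy, between the minima at the two ends of the path. The path shows a reaction energy of -50.8 kcal/mol at ωB97M-V/def2-TZVP//B3LYP-D3(BJ)/def2-SVP in the gas phase, in electronic energy, between the minima at the two ends of the path.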